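`CC1O[CH:8]1/[C:2](C)=[N:3]\N`

The bond to make is C8-N3, the bond to break is C8-C2, and you read both off this reaction: `CC1O[CH:8]1/[C:2](C)=[N:3]\N>>CC1O[CH:8]1/[N+:3](N)=[C-:2]\C`.

The bonds that change in this step: a carbon-nitrogen bond forms and a carbon-carbon bond breaks; the members of its class, steps that start from one molecule, drawn from two public data sets and recomputed here, share this pattern. The class takes in which changing bonds share an atom and leaves out all else in a structure; in size the members go up to 10 non-hydrogen atoms.

What do you start from? One molecule, an epoxide: a three-membered ring of two carbons and one oxygen. One ring carbon carries a methyl group and a hydrogen. The other, C8, carries a hydrogen and a side chain, attached through C2. And what sits on C2? A methyl group, and a double bond to N3. N3 carries an amino group, which gives the side chain two nitrogens in a row and makes it a hydrazone. How do the two reacting ends of the molecule stand to each other as drawn? C8 and N3 are both bonded to C2, which places them two bonds apart in the reactant. What does the product hold that is new? C8 is bonded to nitrogen, through the new bond to N3. N3 bears C8, the amino group and the double bond to C2, with a formal positive charge. C2 bears its methyl group and that double bond, with a formal negative charge.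

The two barriers told here count from the minimum at the reactant end of the path; in this class one molecule passes through the saddle point; all at B3LYP-D3(BJ)/def2-SVP in the gas phase, the geometries and harmonic frequencies too. The zero-point energy is the vibrational energy left at absolute zero; the saddle point's share less the starting point's is added to the electronic barrier. For this step the calculation gives 99.3 kcal/mol in electronic energy and 96.9 kcal/mol with zero-point energy: its correction is -2.4 kcal/mol. Four in five of 250 counted steps of the class show a correction from -3.1 kcal/mol to -1.7 kcal/mol, median -2.1 kcal/mol; this step's correction lies inside that range. To estimate a further step of this class, take 2.1 kcal/mol off its electronic barrier and expect to be within 1.0 kcal/mol, as for at least four in five counted steps. 99.3 kcal/mol less 2.1 kcal/mol leaves 97.2 kcal/mol; computed: 96.9 kcal/mol; the gap, 0.3 kcal/mol, lies inside the margin.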